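The question is how high the barrier of the step `CO[C:9]1=[CH:6][C:4](=O)[C@@H:2]1OC(C)=O>>CO/[C:9]([CH:6]=[C:4]=O)=[CH:2]/OC(C)=O` stands and what its transition state looks like. At first sight of the structures the forecaster thought that C4-C2 would be the weakest bond of the ring.

The drawn reactant has a four-membered ring of carbon atoms. On that ring C4 carries the carbonyl oxygen, C2 carries the acetoxy group and C9 carries the methoxy group, and the drawn double bond joins C9 to C6. Reading across to the product, C4-C2 breaks, C4-C6 rises to a double bond, C9-C2 rises to a double bond and C6-C9 drops to a single bond. As drawn, from left to right, this step is an electrocyclic ring opening of a cyclobutenone to a vinylketene.

The forecaster mistakenly reasoned that the acetoxy oxygen on C2 would rotate outward as the ring opens, whereas the drawn product has that oxygen cis to the ketene arm, which means inward rotation. It expected the supposed outward motion to keep the oxygen lone pair out of the filled breaking orbital. An outward donor of this sort should bring the barrier below that of an unsubstituted cyclobutenone. The forecaster thought that the methoxy group on C9 would help as well by donating into the developing vinylketene. The forecaster argued that the carbonyl on C4 should make the opening easier than in a plain cyclobutene. With two donors thought to be placed favourably, on the mistaken premise of an outward acetoxy group, the barrier was expected to sit clearly under that of the parent ring. The forecaster assumed that the step would be close to thermoneutral or slightly uphill, so the transition state should be central. It expected C4-C2 to be stretched past a single bond and still unbroken at that point.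

For the energies, energies are given in electronic energy with zero-point energy at PBE0-D3(BJ)/def2-SVP//B3LYP-D3(BJ)/def2-SVP in the gas phase, unless something else is named, and a barrier is counted from the reactant at its lowest located minimum. The saddle point of this step has a single imaginary frequency of 527i cm-1. The climb to it comes out as a barrier in electronic energy with zero-point energy above the reactant at its lowest located minimum at PBE0-D3(BJ)/def2-SVP//B3LYP-D3(BJ)/def2-SVP in the gas phase that comes to 32.2 kcal/mol. The blind forecast of 24.0 kcal/mol for the barrier in electronic energy with zero-point energy above the reactant at its lowest located minimum at PBE0-D3(BJ)/def2-SVP//B3LYP-D3(BJ)/def2-SVP in the gas phase was 8.2 kcal/mol too low. The step as a whole comes with a reaction energy in electronic energy with zero-point energy between the separate, relaxed molecules of the two sides at PBE0-D3(BJ)/def2-SVP//B3LYP-D3(BJ)/def2-SVP in the gas phase that comes to 3.0 kcal/mol.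

Now the breaking bond. The optimised structures have C4-C2 measuring 1.57 Å at the reactant end of the path and C4-C2 measuring 2.15 Å at the transition state. The forecast of 2.05 Å for C4-C2 was 0.10 Å too short, which counts as a hit.

Next comes the electronic side of the step. Bond orders are Wiberg bond orders in the IAO basis and charges are IAO charges, at B3LYP-D3(BJ)/def2-SVP. The calculation places a charge of 0.36 e on C4 at the reactant end of the path and a charge of 0.41 e on C4 at the transition state. The other end of the breaking bond has a charge of -0.01 e on C2 at the reactant end of the path and a charge of -0.12 e on C2 at the transition state.

What remains is the look of the transition state. Along the path the bonds change in one stage. The ring bond that breaks and its neighbour in the ketene arm show a bond order of 0.38 for C4-C2 at the transition state and a bond order of 1.37 for C4-C6. The other two bonds of the ring show a bond order of 1.25 for C9-C2 and a bond order of 1.30 for C6-C9. C4-C2 has made 61% of its change in bond order. The blind forecast that the transition state would be central does not hold: this is a late transition state.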